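The methoxycarbonyl member: `C[C:3](=[CH2:2])[C:4](F)=[CH2:7].COC(=O)[CH:8]=[O:5]>>COC(=O)[C@H:8]1[CH2:7][C:4](F)=[C:3](C)[CH2:2][O:5]1`. The methyl member: `C[C:3](=[CH2:2])[C:4](F)=[CH2:7].C[CH:8]=[O:5]>>C[C:3]1=[C:4](F)[CH2:7][C@H:8](C)[O:5][CH2:2]1`. One class holds both reactions shown: taken from left to right as drawn, either one is a hetero-Diels-Alder reaction of a diene with a heterodienophile.

Same in both: the left-hand side holds one diene, with double bonds C3-C2 and C7-C4 joined through C4-C3 and a fluorine on C4, plus a partner with the double bond C8-O5. Each right-hand side is a single molecule, a six-membered ring of O5, C2, C3, C4, C7 and C8. Two bonds are new there: C7-C8 forms and C2-O5 forms. C8-O5 drops to a single bond, and so do C3-C2 and C7-C4. C4-C3 rises to a double bond. The one group that is changed sits on C8: a methoxycarbonyl group in the methoxycarbonyl member, a methyl group in the methyl member. On the left-hand side it stands on the carbonyl carbon C8, beside the hydrogen. On the right-hand side it stands on the ring carbon C8, bonded to C7 and O5. On both sides, then, it is directly on an atom whose bonds change. Note to self: the methyl group on C3 belongs to the diene in both members, and it is a different group from the one on C8.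

Either member's reaction energy is a difference between the separate, relaxed molecules of the two sides: right-hand side less left-hand side; structures are not part of the comparison: reactants and products are the gas-phase ones in both media; the reaction energies compared are electronic ones, from the single level B3LYP-D3(BJ)/def2-SVP; which member has the lower, that is the more negative, reaction energy is said only for differences above 1.0 kcal/mol. In the gas phase, -33.2 kcal/mol is computed as the reaction energy of the methoxycarbonyl member, -27.7 kcal/mol as that of the methyl member; the two differ by 5.5 kcal/mol, with the methoxycarbonyl member the lower. The methoxycarbonyl member's reaction energy in a conductor-like polarizable continuum model of toluene amounts to -32.3 kcal/mol, the methyl member's to -26.2 kcal/mol; the two differ by 6.1 kcal/mol, with the methoxycarbonyl member the lower. On paper, the methyl member's reaction forwards and the methoxycarbonyl member's backwards add up to an exchange, whose energy is the methyl member's reaction energy less the methoxycarbonyl member's. The methoxycarbonyl member's reaction energy shifts by +0.9 kcal/mol between the gas phase and the conductor-like model of toluene; the methyl member's shifts by +1.5 kcal/mol; that takes the difference from +5.5 kcal/mol to +6.1 kcal/mol: a change of 0.6 kcal/mol. Within the class (479 counted pairs from 470 reactions), one reaction energy shifts by 1.1 kcal/mol and a pair's difference by 0.3 kcal/mol (median sizes); in eight pairs out of ten the difference changes by 0.7 kcal/mol at most; a lower member is named in the gas phase in 337 pairs; in the conductor-like model of toluene that member stays lower in 324, gives way in none, and the call is too close in 13; this pair is part of that count. Given a further pair from this class, the difference in the gas phase serves as the estimate in the conductor-like model of toluene, to within 0.7 kcal/mol eight times out of ten; the ranking is kept in 324 of 337 ranked pairs; one reaction energy alone shifts by 1.1 kcal/mol in the median, at least double the 0.3 kcal/mol of a difference; agreement between the two settings is counted; the accuracy of the continuum model is a separate matter. The rule, applied to this pair, misses by 0.6 kcal/mol, within the 0.7 kcal/mol allowed; in the gas phase as in the conductor-like model of toluene, the lower reaction energy belongs to the methoxycarbonyl member.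

How often such an estimate holds was counted on some computed cases of the class; for further cases it may hold less often.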